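Which bonds have to be made and broken as you read `C=C[C:9](C(=O)OC)=[N+:3]=[N-:8].C[C:1]#[C:6]Br>>C=C[C@@:9]1(C(=O)OC)[N:3]=[N:8][C:6](Br)=[C:1]1C` from left to right? Go through the labels and you find that two bonds form, C9-C1 and N8-C6, and that no bond breaks outright. As drawn, from left to right, this step is a 1,3-dipolar cycloaddition of a diazo compound to an alkyne.

Now take the molecules one at a time. What does the diazo compound bring? Its carbon, C9, bears a vinyl group and a methyl ester group. C9 is joined to N3 by a double bond, and N3 is joined to N8 by a double bond. As drawn, N3 carries a formal positive charge and N8 a formal negative charge. And the alkyne? It has four heavy atoms: C1 and C6 share the triple bond, C1 bears a methyl group, and C6 bears a bromine atom. Neither alkyne carbon bears a hydrogen.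

Which end joins which? C9 bonds to C1, the carbon with the methyl group, and N8 bonds to C6, the carbon with the bromine. What becomes of the multiple bonds you started with? C9-N3 drops to a single bond, and C1-C6 drops to a double bond. N3-N8 is drawn as a double bond on both sides of the arrow. In the transition state the ester carbonyl group is s-trans to the C9-N3 bond, and the reacting atoms form a ring of five atoms.

What is new in the product? You now have a five-membered ring of C9, N3, N8, C6 and C1 that carries no formal charges, and C9 is a stereocentre bearing the vinyl group, the ester group, N3 and C1.

Both barriers are electronic energies in the gas phase, counted from the separated molecules, on geometries from B3LYP-D3(BJ)/def2-SVP. The barrier of this step: 23.4 kcal/mol at M06-2X/def2-TZVP; 20.8 kcal/mol at ωB97M-V/def2-TZVP; the move, -2.6 kcal/mol. The class's own record, 226 steps computed alike: a median move of -1.9 kcal/mol, eight of ten from -2.4 kcal/mol to -1.4 kcal/mol: this step lies under the lower end of that span. Add the class's median to a barrier at M06-2X/def2-TZVP: in eight of ten or more of these steps the sum lay within 0.5 kcal/mol of the barrier at ωB97M-V/def2-TZVP; on a next step of the class allow for as much. Held against this step: the sum, 21.5 kcal/mol, lies 0.7 kcal/mol from the barrier at ωB97M-V/def2-TZVP, 20.8 kcal/mol: outside the allowance.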